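The forecaster in this case could see the structures, the bonds that change, the level and the medium. It could see no number of the calculation: no length at the saddle point, no bond order and no energy. The drawing names the atoms that move, and it leaves open how high the climb is and how far either bond has stretched at the top of it.

The step as drawn is `O=C[C@]1(c2ccccc2)C[C@@H:2]2[C:7](=O)[O:3][C@H:1]1[CH:9]=[CH:4]2>>O=[C:7]=[O:3].O=C[C@]1(c2ccccc2)C[CH:2]=[CH:4][CH:9]=[CH:1]1`. The step drawn here, read from left to right, is a retro-Diels-Alder loss of carbon dioxide from the bicyclic adduct of a 2-pyrone and an alkene.

The reactant is a bicyclic lactone with three bridges of two atoms each between C1 and C2. In the first bridge, C7 carries the carbonyl oxygen and is bonded to C2 and to the ring oxygen O3, and O3 is bonded to C1. The second bridge is the pair C9 and C4, joined by a double bond. The third runs from C1 through the quaternary carbon, which bears the phenyl and aldehyde groups, and on through a methylene group to C2. Two single bonds break, C2-C7 and C1-O3. Carbon dioxide leaves, and a six-membered ring with two double bonds stays behind. As drawn, C2-C4 and C9-C1 each rise to a double bond, C4-C9 drops to a single bond, and O3-C7 rises to a double bond.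

The forecaster reasoned that the two breaking bonds would differ. It reasoned that C1-O3 would be the weaker one and that the lone pairs on O3 would assist its cleavage. C2-C7 was expected to be the stronger bond and to stretch less. The forecaster reasoned that two single bonds would have to be largely broken before the new double bonds could compensate, and it concluded that the enthalpy barrier would reflect that cost. It also expected the transition state to sit roughly midway along the path, a position it judged central. From these thoughts it inferred one figure for the barrier and one length for each breaking bond.

The calculation locates a saddle point with a single imaginary frequency of 493i cm-1. How far has the carbon-carbon bond stretched there? The path opens with C2-C7 at 1.53 Å at the reactant end of the path and reaches C2-C7 at 1.77 Å at the transition state. The forecast of 2.15 Å for C2-C7 was 0.38 Å too long. Now the carbon-oxygen bond. This one enters with C1-O3 at 1.45 Å at the reactant end of the path and arrives at C1-O3 at 2.20 Å at the transition state. The forecast of 2.25 Å for C1-O3 was 0.05 Å too long, which counts as a hit.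

The next question is how much of each bond remains at the saddle point, and here charges are IAO charges and bond orders are Wiberg bond orders in the IAO basis, at B3LYP-D3(BJ)/def2-SVP. The bond order of C2-C7 at the transition state, 0.61, is larger than that of C1-O3, 0.27. The bonds of the emerging ring show a C2-C4 bond order of 1.26 at the transition state, a C9-C1 bond order of 1.44 and a C4-C9 bond order of 1.44. On the leaving unit stands an O3-C7 bond order of 1.48. Turning to charges, the ring oxygen carries -0.35 e on O3 at the reactant end of the path and -0.45 e on O3 at the transition state. The carbonyl carbon beside it carries 0.51 e on C7 at the reactant end of the path and 0.53 e on C7 at the transition state.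

How far has each breaking bond come along its own change? C2-C7 stands at 35% of its change in bond order, and C1-O3 stands at 71% of its change in bond order. The two breaking bonds have made 53% of their change in bond order on average, with a synchronicity of 0.67 at the transition state. The blind forecast that the transition state would be central holds: the saddle point is central. As for the sequence, along the path C1-O3 changes before C2-C7. In the motion across the saddle point, of the stretching of the two breaking bonds in the imaginary mode, C2-C7 makes up 65%. The path has a single stage.

What remains is the energy of the step. For all of it, energies are given in enthalpy at ωB97M-V/def2-TZVP//B3LYP-D3(BJ)/def2-SVP in the gas phase, unless something else is named, and a barrier is counted from the reactant at its lowest located minimum. Over the step as a whole, the calculation arrives at a reaction energy of -5.6 kcal/mol in enthalpy between the separate, relaxed molecules of the two sides at ωB97M-V/def2-TZVP//B3LYP-D3(BJ)/def2-SVP in the gas phase. The surrounding medium comes next. Going from the gas phase to a conductor-like polarizable continuum model of acetonitrile at B3LYP-D3(BJ)/def2-SVP, in electronic energy, lowers the barrier, counted from the reactant at its lowest located minimum, by 1.9 kcal/mol. Going from the gas phase to a conductor-like polarizable continuum model of toluene at B3LYP-D3(BJ)/def2-SVP, in electronic energy, moves the barrier, counted from the reactant at its lowest located minimum, by 0.9 kcal/mol, which counts as about the same. How high is the climb itself? On the geometries optimised at B3LYP-D3(BJ)/def2-SVP, the saddle point's and those of the minima on both sides, the barrier in enthalpy above the reactant at its lowest located minimum in the gas phase comes to 29.6 kcal/mol at B3LYP-D3(BJ)/def2-SVP, 38.8 kcal/mol at M06-2X/6-31G(d), 37.1 kcal/mol at ωB97X-D/def2-SVP, 35.3 kcal/mol at ωB97X-D/def2-TZVP and 36.9 kcal/mol at ωB97M-V/def2-TZVP. The blind forecast of 30.0 kcal/mol for the barrier in enthalpy above the reactant at its lowest located minimum at ωB97M-V/def2-TZVP//B3LYP-D3(BJ)/def2-SVP in the gas phase was 6.9 kcal/mol too low.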